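Question: Follow the reaction of the azide `C=C[N:2]=[N+:5]=[N-:1]` with the alkene `[CH2:8]=[C:3](C)COC` along its path and state how high its barrier is.

Answer: The bonds change in a ring of five atoms, N2, N5 and N1 of the azide and C3 and C8 of the alkene, in the reaction `C=C[N:2]=[N+:5]=[N-:1].COC[C:3](C)=[CH2:8]>>C=C[N:2]1[N:5]=[N:1][CH2:8][C@@:3]1(C)COC`. The step drawn here, read from left to right, is a 1,3-dipolar cycloaddition of an azide to an alkene.

The three nitrogens of the azide form a chain. N2 stands at one end of it and carries the vinyl group, N5 stands in the middle with a formal plus charge, and N1 stands at the other end with a formal minus charge. On the alkene, C3 carries a methyl group and a methoxymethyl group, and C8 is the methylene end of the carbon-carbon double bond. Two bonds form: N2-C3 and N1-C8. As drawn, C3-C8 drops to a single bond, and so does N2-N5. The drawn ring runs N2, N5, N1, C8, C3 and back to N2. Every atom of the two reactants stands in the drawn product. The vinyl group stays on N2, and the methyl and methoxymethyl groups stay on C3, which in the drawn ring is bonded to N2 and C8 as well.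

Here the level is B3LYP-D3(BJ)/def2-SVP in the gas phase, energies are told in electronic energy and a barrier is measured from the complex of the two partners, save where something else is named, and by bond order is meant the Wiberg bond order in the IAO basis.

The distances to read on the way up are those of N2-C3 and N1-C8: 23% into the stretch of the path in which the bonds change, the electronic energy at B3LYP-D3(BJ)/def2-SVP in the gas phase stands at 15.7 kcal/mol above the complex of the two partners; N2-C3 is 2.38 Å long (bond order 0.12), N1-C8 is 2.36 Å long (0.16).

Where does the transition state lie? The transition state lies at 43% of the stretch of the path in which the bonds change.

What height does the barrier reach? The calculation gives a barrier of 18.6 kcal/mol above the complex of the two partners, in electronic energy at B3LYP-D3(BJ)/def2-SVP in the gas phase. Beside it stands a barrier of 24.2 kcal/mol above the complex of the two partners, in electronic energy at ωB97M-V/def2-TZVP//B3LYP-D3(BJ)/def2-SVP in the gas phase.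

How far have the bond changes come at the transition state? Judged by how far the bond changes have come at the transition state, 34% on average (under 40% early, over 60% late), the transition state is early; the per cent of the stretch says where it lies on the way, which is another measure. Along the path the bonds change in one stage.

Which distances do N2-C3 and N1-C8 have beyond the transition state? 74% into the stretch of the path in which the bonds change, the electronic energy at B3LYP-D3(BJ)/def2-SVP in the gas phase stands at 7.1 kcal/mol above the complex of the two partners; N2-C3 is 1.93 Å long (bond order 0.62), N1-C8 is 1.71 Å long (0.81).

The point at 74% of that stretch is not the path's end: its energy stands 28.3 kcal/mol above the minimum at the product end of the path. The step has a reaction energy that comes to -21.2 kcal/mol between the minima at the two ends of the path, in electronic energy at B3LYP-D3(BJ)/def2-SVP in the gas phase.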